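`CC(=O)N(C)C[C@@:9]1([N:8](C)C)[N:1]=[N:5]1`

C9-N1 and C9-N5 are the two bonds that have to break, and you can read them straight off the drawing: `CC(=O)N(C)C[C@@:9]1([N:8](C)C)[N:1]=[N:5]1>>CC(=O)N(C)C[C:9][N:8](C)C.[N:1]#[N:5]`.

As drawn, from left to right, this step is a loss of dinitrogen from a diazirine to a carbene.

What do you have on the left? The molecule `CC(=O)N(C)C[C:9]1([N:8](C)C)[N:1]=[N:5]1`, whose three-membered ring holds C9, N1 and N5, with N1-N5 drawn as a double bond. N1 and N5 carry no further atoms. What sits at C9 beyond the ring? Two groups: the dimethylamino nitrogen N8, bearing its two methyl groups, and a methylene carbon. That methylene carbon is bonded to an amide nitrogen, which carries a methyl group and an acetyl group.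

And what do you have on the right? Two molecules. One is `[N:1]#[N:5]`, dinitrogen, made of N1 and N5, with N1-N5 drawn as a triple bond. The other is `CC(=O)N(C)C[C:9][N:8](C)C`, the carbene, where C9 is bonded to two atoms, N8 and the methylene carbon.

As its zero a barrier has the reactant at its lowest located minimum; all barriers rest on electronic energies from B3LYP-D3(BJ)/def2-SVP; the structures are the gas-phase ones throughout, and a solvent model is laid on them in single-point calculations. The barrier of this step is 15.4 kcal/mol in a conductor-like polarizable continuum model of acetonitrile, 15.5 kcal/mol in the SMD (solvation model based on density) continuum model of acetonitrile, a shift of +0.1 kcal/mol with the change of model. Taking the 105 counted steps of the class together, the barrier shifts by a median of +0.6 kcal/mol, in eight of ten steps by +0.1 kcal/mol to +1.0 kcal/mol; this step belongs to those counted and lies at the lower edge of that span. As for a further step of this class, add 0.6 kcal/mol to the value in the conductor-like model of acetonitrile, and the result estimates that step's barrier in the SMD model of acetonitrile, the margin being 0.5 kcal/mol, the farthest that the span runs from its median; the margin speaks of the shift alone and leaves open whether either model is right; the margin of this class is larger than half of its median shift (0.5 kcal/mol against 0.6 kcal/mol): in eight of ten counted steps the barrier shifts the same way, by +0.1 kcal/mol at one end and +1.0 kcal/mol at the other. Carried out on this step, the rule gives 15.4 kcal/mol plus 0.6 kcal/mol, that is 16.0 kcal/mol; the calculation in the SMD model of acetonitrile gives 15.5 kcal/mol; the two lie 0.5 kcal/mol apart, inside the margin; with nothing added the gap would be 0.1 kcal/mol: on this step the rule does worse than leaving the barrier as it is.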